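Start with the groups on and next to the reacting atoms, and read them off this drawing: `C[Si](C)(C)C[C:3](=[CH2:2])[CH2:1][O:6][C:7](C)=[S:4]>>C[Si](C)(C)C[C:3]([CH2:2][S:4][C:7](C)=[O:6])=[CH2:1]`. As drawn, from left to right, this step is a [3,3] rearrangement of an O-allylic thiono compound to the S-allylic thiolo compound, drawn as one step.

What sits on C3? A trimethylsilylmethyl group, attached through its methylene carbon, and that is the one substituent this alkene carbon carries beside C1 and C2. And on C7? A methyl group, next to the sulfur S4 and the oxygen O6. C1 and C2 each carry two hydrogens and no other substituent.

What is the molecule on the left? It is a terminal alkene in which C3 is double-bonded to C2. C1 links C3 to O6, O6 is single-bonded to C7, and C7 is double-bonded to S4.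

What is the molecule on the right? It is an isomer of the left one, now with a sulfur link and a carbonyl group. S4-C2 is the new bond, and O6-C1 is gone. C3-C2 drops to a single bond, and C1-C3 rises to a double bond, which makes C1 the terminal alkene carbon. S4-C7 drops to a single bond, and C7-O6 rises to a double bond.

Only the level of the energy changes: the geometries are those of B3LYP-D3(BJ)/def2-SVP; the energies are electronic, in the gas phase; a reaction energy is the difference between the reactant and the product, each at its lowest located minimum. At M06-2X/def2-TZVP this step's reaction energy is -12.3 kcal/mol; at ωB97M-V/def2-TZVP it is -13.9 kcal/mol, a shift of -1.6 kcal/mol. Within the class, over 344 counted steps, the same change of level shifts the reaction energy by -1.4 kcal/mol in the median, by -1.8 kcal/mol to -1.1 kcal/mol in eight of ten; among those counted, this step lies inside that span. For a further step in this class, the reaction energy at ωB97M-V/def2-TZVP is estimated as the one at M06-2X/def2-TZVP less 1.4 kcal/mol, usually to within 0.4 kcal/mol, that span's farthest reach from its median; it is the shift's spread that the margin measures: how near either level comes to the true value is another matter. On this step: -12.3 kcal/mol less 1.4 kcal/mol gives -13.7 kcal/mol, against -13.9 kcal/mol at ωB97M-V/def2-TZVP; 0.2 kcal/mol apart, inside the margin.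

How often such an estimate holds was counted on some computed cases of the class; for further cases it may hold less often.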